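`O=[CH:5][CH2:6]O.N/[CH:3]=[CH:8]/N`

The forecaster pictured an insertion: the carbon-carbon double bond of one molecule sliding into the C6-C5 single bond of the other in one four-center motion. It reasoned that this should be costly because a saturated single bond would have to go in the same motion that makes two new ones. It expected the two amino groups to make C3 and C8 strongly nucleophilic, and it expected attack of C3 on the formyl carbon C5 to be the natural first motion. It thought that part should be comparatively cheap. It judged the departure of C6 from C5 and the capture of C6 by C8 to be the hard part. It reasoned that the formyl group on C5 would help only once C5-C3 was substantially made. The forecaster expected C5-C3 to be well advanced at the transition state, and it expected C6-C5 to be stretched far toward rupture. Because the breaking motion would peak deep along the path, the forecaster concluded that the transition state should be late. It expected the push of the amino groups to relieve the cost only partly, and it guessed one figure for the barrier above the complex.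

Now the structures, to keep the atoms straight. Partner A is `O=[CH:5][CH2:6]O`, which bears C5 and C6, and partner B is `N/[CH:3]=[CH:8]/N`, which bears C3 and C8. C5 is the formyl carbon, bonded to C6, and C6 carries the hydroxyl group. C3 and C8 are joined by a double bond, and each carries an amino group. C5-C3 forms, C6-C8 forms, C6-C5 breaks, and C8-C3 drops to a single bond. The reacting atoms form a ring of four atoms at the transition state.

On the orbital side, partner A offers the LUMO of partner A at -0.9 eV at B3LYP-D3(BJ)/def2-SVP, and partner B offers the HOMO of partner B at -4.6 eV at B3LYP-D3(BJ)/def2-SVP. Two pairings are possible: the gap from the HOMO of partner A to the LUMO of partner B at B3LYP-D3(BJ)/def2-SVP, 8.7 eV, is larger than the gap from the HOMO of partner B to the LUMO of partner A at B3LYP-D3(BJ)/def2-SVP, 3.7 eV.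

Which way does charge go between the two molecules? The charges are IAO charges and the bond orders are of Wiberg's kind, in the IAO basis, at B3LYP-D3(BJ)/def2-SVP. Partner B has given up 0.45 e of charge at the transition state, and partner A has taken up 0.45 e of charge at the transition state. Locally, the charge goes from -0.09 e on C8 at the reactant end of the path to 0.10 e on C8 at the transition state. The other end of that new bond goes from -0.08 e on C6 at the reactant end of the path to -0.20 e on C6 at the transition state.

Now the energy of the step. The level is ωB97M-V/def2-TZVP//B3LYP-D3(BJ)/def2-SVP in the gas phase and the energies are given in electronic energy, unless something else is named; a barrier is counted from the complex of the two partners. Overall the step comes with a -19.5 kcal/mol reaction energy in electronic energy between the minima at the two ends of the path at ωB97M-V/def2-TZVP//B3LYP-D3(BJ)/def2-SVP in the gas phase. Reshaping the two molecules has its price: the electronic distortion energy of partner A at B3LYP-D3(BJ)/def2-SVP in the gas phase, 74.6 kcal/mol, is larger than that of partner B, 18.9 kcal/mol. In return the two get an electronic interaction energy of -48.5 kcal/mol between the two distorted partners at the transition state at B3LYP-D3(BJ)/def2-SVP in the gas phase. The 74.6 kcal/mol of electronic energy to distort partner A, the 18.9 kcal/mol of electronic energy to distort partner B and the electronic interaction energy of -48.5 kcal/mol between them add up to the barrier of 45.0 kcal/mol in electronic energy above the separated molecules at B3LYP-D3(BJ)/def2-SVP in the gas phase. For the step itself, the calculation arrives at a 52.3 kcal/mol barrier in electronic energy above the complex of the two partners at ωB97M-V/def2-TZVP//B3LYP-D3(BJ)/def2-SVP in the gas phase. The blind forecast of 52.0 kcal/mol for the barrier in electronic energy above the complex of the two partners at ωB97M-V/def2-TZVP//B3LYP-D3(BJ)/def2-SVP in the gas phase lies 0.3 kcal/mol under the calculated value and counts as a hit.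

Next the geometry, bond by bond. The optimised structure has a C5-C3 distance of 1.61 Å at the transition state, set against a C5-C3 distance of 1.51 Å at the product end of the path. The blind forecast of 1.75 Å for C5-C3 at the transition state is 0.14 Å longer than the calculated value and counts as a hit. The breaking bond runs from a C6-C5 distance of 1.52 Å at the reactant end of the path to a C6-C5 distance of 2.00 Å at the transition state. The forecast of 2.15 Å for C6-C5 is 0.15 Å longer than the calculated value and counts as a hit. The remaining new bond stands at a C6-C8 distance of 2.39 Å, with a C6-C8 distance of 1.53 Å at the product end of the path as its end point.

How far has each bond come? C5-C3 has covered 81% of the way to its product bond order at the transition state. C6-C5 has covered 49% of the way to its product bond order, and C6-C8 has covered 21% of the way to its product bond order. The old double bond comes out with a bond order of 1.07 for C8-C3. The path has a single stage, and the three forming and breaking bonds have made 50% of their change in bond order on average at the transition state. The blind forecast that the transition state would be late does not hold: the transition state is central.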